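What has to be known about `C(CSc1c2c([C@@H](NC[C:3]#[CH:7])CC2)ccc1)c1cc(ccc1)F.C([N:8]=[N+:1]=[N-:4])c1ccc(cc1)F>>c1(F)ccc(cc1)C[n:8]1[cH:7][c:3](CN[C@H]2CCc3c(SCCc4cccc(c4)F)cccc23)[n:4][n:1]1`? The forecaster reasoned that no catalyst was at work and that the alkyne was unactivated. It thought that the propargylic amine would exert only a mild inductive pull. It judged that the fluorobenzyl group would hardly disturb the azide. The forecaster saw the structures, the bonds that change, the method and the questions, and no number.

What sets the height of the barrier, then? The forecaster expected a barrier like that of a small alkyl azide with a small terminal alkyne. The main cost should be distortion, with the azide bending away from linearity and the alkyne bending at both carbons. Orbital interaction should give little of that back. The forecaster argued that dispersion contact between the fluorobenzyl ring and the large, flexible substrate would bring the value down. A weak attraction to the amine hydrogen might bring it down further.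

What of the two carbon-nitrogen bonds? The forecaster expected them to differ in length at the saddle point. It reasoned that terminal N4 would have the larger orbital coefficient for this interaction and would sit nearer its carbon. It thought that substituted N8 would stand farther from C7, and that C3-N4 would be the shorter bond.

Now to what can be checked. What, to begin with, is the step as drawn?

In kind, the step is a cycloaddition of an azide to a terminal alkyne that gives the 1,4-triazole.

The source of both energies and geometries is a neural network potential named OrbMol v2. The potential aims to copy ωB97M-V/def2-TZVPD. Geometries and energies both carry a correction from a small network taught on related steps at the potential's target DFT level. Energies are gas-phase electronic energy, counted from the separated molecules.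

How high is the climb, then? The calculation yields a barrier of 13.8 kcal/mol. The blind forecast of 18.0 kcal/mol for the barrier lay 4.2 kcal/mol too high. One initial conformer lies behind the barrier.

And what of the whole step, reactants against product? It shows an energy of reaction of -79.9 kcal/mol between the isolated, relaxed molecules of the two sides.

A distance at a saddle point means little without a yardstick, so what do the finished bonds measure? The triazole has C7-N8 measuring 1.35 Å at the product end of the path and C3-N4 measuring 1.36 Å at the product end.

A second yardstick is needed for the bonding itself. Bond orders (Wiberg) and charges were taken from GFN2-xTB. For the two forming bonds, the computed structure has a C7-N8 bond order of 0.25 at the transition state and a C3-N4 bond order of 0.28. What of the C7-C3 link and the azide chain? There the same structure shows a C7-C3 bond order of 2.57, an N8-N1 bond order of 1.46 and an N1-N4 bond order of 2.06.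

That leaves the distances themselves. The transition state has a C7-N8 length of 2.16 Å. The guess of 2.22 Å for C7-N8 was 0.06 Å too long. Across the forming ring, the same geometry has C3-N4 at 2.12 Å at the saddle point. The forecast of 2.08 Å for C3-N4 ended up 0.04 Å too short.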